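`C[N:6]([C:4](c1cccc([N+](=O)[O-])c1)=[O:1])[SiH:7](C)C>>C/[N:6]=[C:4](\c1cccc([N+](=O)[O-])c1)[O:1][SiH:7](C)C`

`C[N:6]([C:4](C(F)F)=[O:1])[SiH:7](C)C>>C/[N:6]=[C:4](\C(F)F)[O:1][SiH:7](C)C`

The two reactions drawn here belong to one class: read from left to right, each is a 1,3-shift of a silyl group from nitrogen to oxygen.

In both reactions the reacting core is the same: C4 is a carbonyl carbon, double-bonded to O1 and single-bonded to N6, and N6 carries a methyl group and Si7. Si7 bears two methyl groups and one hydrogen, so each reactant is an amide with a dimethylsilyl group on its nitrogen. In each reaction the Si7-O1 bond forms and the Si7-N6 bond breaks. As drawn, N6-C4 rises to a double bond and C4-O1 drops to a single bond. Both products are silyl imidates: O1 links C4 to the dimethylsilyl group, and N6, still bearing its methyl group, is double-bonded to C4.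

One group differs, and it is the third substituent on C4. In the 3-nitrophenyl member, C4 carries a benzene ring through one ring carbon, and a nitro group stands on the ring at the position meta to that carbon. In the difluoromethyl member, C4 carries a carbon bearing two fluorine atoms and one hydrogen. C4 itself forms no bond and breaks none as drawn; it is the atom between N6 and O1, the two atoms that exchange Si7. The changed group is attached to that carbon, next to the atoms that gain and lose the bond to silicon.

The energies in both media rest on the geometries optimised in the gas phase; either member's barrier starts from the reactant at its lowest located minimum; the barriers are told in electronic energy, all of them at B3LYP-D3(BJ)/def2-SVP; gaps of 1.0 kcal/mol or less are left uncalled. For the 3-nitrophenyl member the barrier in the gas phase is 14.9 kcal/mol, for the difluoromethyl member it is 18.4 kcal/mol; the gap is 3.5 kcal/mol, and the lower barrier is the 3-nitrophenyl member's. In a conductor-like polarizable continuum model of acetonitrile the calculation gives 15.7 kcal/mol for the 3-nitrophenyl member and 19.4 kcal/mol for the difluoromethyl member; the 3-nitrophenyl member's is the lower by 3.7 kcal/mol. Between the gas phase and the conductor-like model of acetonitrile the two barriers move by +0.8 kcal/mol (the 3-nitrophenyl member) and +1.0 kcal/mol (the difluoromethyl member); the gap, the difluoromethyl member's barrier less the 3-nitrophenyl member's, goes from +3.5 kcal/mol to +3.7 kcal/mol: a move of 0.2 kcal/mol. Among 244 counted pairs that 171 reactions of the class form, a single barrier moves by a median of 0.8 kcal/mol, the gap of a pair by a median of 0.2 kcal/mol, signs left aside; eight of ten gaps keep within 0.5 kcal/mol; of the 162 pairs whose gap is called in the gas phase, the order is kept in the conductor-like model of acetonitrile by 152, turned round by none and too close to call for 10; this pair is one of those counted. Turning to a further pair of the class, what the gap is in the gas phase serves as the estimate in the conductor-like model of acetonitrile, and 0.5 kcal/mol is what eight of ten keep within; against a gap's 0.2 kcal/mol, a barrier's own median move is 0.8 kcal/mol: twice as much or more; these numbers are on the change of medium alone, not on how true the continuum model is. This pair's own move of the gap, 0.2 kcal/mol, lies within the 0.5 kcal/mol of eight in ten; and the order stands: the lower barrier is the 3-nitrophenyl member's in the gas phase and in the conductor-like model of acetonitrile.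

How often such an estimate holds was counted on some computed cases of the class; for further cases it may hold less often.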